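In `C=[C:4](O[C:6](N)=[O:8])[CH:3]=O>>C=[C:4]1O[C:6]1(N)[O:8][CH:3]=O`, C4 carries a methylene end through its double bond, the formyl carbon C3, and an oxygen that leads on to C6. C6 carries an amino group and the carbonyl oxygen O8. The bonds that change in this step: a carbon-carbon bond forms, a carbon-oxygen bond forms, a carbon-carbon bond breaks and a carbon-oxygen double bond becomes a single bond; the members of its class, steps that start from one molecule, drawn from two public data sets and recomputed here, share this pattern. The class takes in which changing bonds share an atom and leaves out all else in a structure; in size the members go up to 10 non-hydrogen atoms.

What is the reactant? It is one open-chain molecule with two carbonyl groups: an aldehyde at C3 and a carbamate at C6, joined through the alkene carbon C4.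

Which bonds change? Between C6 and C4, linked in the reactant through one oxygen alone, a new bond forms. C3-O8 forms as well, joining the aldehyde carbon to the carbonyl oxygen of the carbamate. C4-C3 breaks, and C6-O8 drops to a single bond.

What shape do the reacting atoms take? C3, C4, C6 and O8 form a ring of four atoms at the saddle point.

What is new in the product? It has a ring of three atoms, made of C4, C6 and the oxygen between them. C6 now bears a formate group through O8, next to its amino group. C3 is now the carbon of that formate.

Both barriers are electronic energies in the gas phase, counted from the minimum at the reactant end of the path, on geometries from B3LYP-D3(BJ)/def2-SVP. 84.6 kcal/mol at B3LYP-D3(BJ)/def2-SVP, 82.8 kcal/mol at ωB97M-V/def2-TZVP: this step's barrier moves by -1.8 kcal/mol between the two. In its class, 119 steps computed alike, the same change comes to -0.3 kcal/mol in the median and to between -3.0 kcal/mol and +3.2 kcal/mol in eight of ten: this step lies inside that span. A small median move, -0.3 kcal/mol: the allowance is what to mind; take the barrier at B3LYP-D3(BJ)/def2-SVP of a next step computed alike and add the median of its class; the barrier at ωB97M-V/def2-TZVP should lie within 3.5 kcal/mol of that: it held in eight of ten or more of these steps. With nothing added this step's barriers at B3LYP-D3(BJ)/def2-SVP and at ωB97M-V/def2-TZVP lie 1.8 kcal/mol apart; the sum with the median, 84.3 kcal/mol, is 1.5 kcal/mol off, within the allowance. This step is itself among the 119 steps counted.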